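For the step `C[N:7](O)[C:4](=[O:6])[C:9]#N>>[O+:6]#[C-:4].C[N:7](O)[C:9]#N`, which bonds change between the labelled atoms, how high is its barrier in two kinds of calculation on one set of geometries, and where does it stand among the steps of its class?

The carbonyl carbon C4 of `C[N:7](O)[C:4](=[O:6])[C:9]#N` has three neighbours as drawn: O6 by a double bond, and the amide nitrogen N7 and the cyano carbon C9 by single bonds. N7 also bears a methyl group and a hydroxyl group, and C9 has a triple bond to its nitrile nitrogen and no further substituent. The step takes this one molecule to two. Its class: steps of two public data sets, computed anew, in which bonds between the same elements form, break and change their order in the same pattern.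

The reactant is an open-chain amide whose nitrogen holds a hydroxyl group and whose carbonyl carbon holds a cyano group; it has no formal charges. Two bonds break, and both are bonds of C4: C4-C9 is lost and N7-C4 is lost. One bond forms: N7-C9, a new bond between two atoms that are both joined to C4 in the reactant. The methyl group, the hydroxyl group and the nitrile nitrogen stay as drawn. C4-O6, drawn double in the reactant, is drawn triple in the product `[C-:4]#[O+:6]`, carbon monoxide, where C4 bears a formal negative charge and O6 a formal positive charge. The other product, `C[N:7](O)[C:9]#N`, is a cyanamide, in which N7 now bears the cyano group in place of the carbonyl group. At the saddle point N7, C4 and C9 form a three-membered ring, and C4-O6 lies outside it.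

Counted from the minimum at the reactant end of the path: electronic energies, gas phase, geometries from B3LYP-D3(BJ)/def2-SVP throughout. Between B3LYP/def2-SVP and B3LYP-D3(BJ)/def2-SVP this step's barrier moves by -0.4 kcal/mol: from 79.6 kcal/mol to 79.2 kcal/mol. Eight of ten of the 58 steps of its class computed alike show a move between -1.3 kcal/mol and -0.1 kcal/mol, with a median of -0.6 kcal/mol: this step lies inside that span. What to allow for on a next step of this class computed alike: 0.7 kcal/mol around the barrier at B3LYP/def2-SVP with the class's median added, as in eight of ten or more of these steps. This step's own sum, 79.0 kcal/mol, misses its barrier at B3LYP-D3(BJ)/def2-SVP by 0.2 kcal/mol: within the allowance; without the median added the miss is 0.4 kcal/mol; this step is itself among the 58 steps counted.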